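What can be said before anything is computed? Only what the drawing says, and that is where a sceptic begins. The reactant `N#CC[C@H:2]1[CH2:1][O:5][C:3]1=O` is a ring of four atoms: C2, C1, O5 and C3. C3 is the carbonyl carbon, with its carbonyl oxygen outside the ring and O5 inside it, and these make up an ester group. C2 stands next to that carbonyl carbon and bears a hydrogen and the cyanomethyl group. C1 is a methylene end, bonded to C2 and to O5.

A ring of four atoms can fall into two fragments of two ring atoms each, and there are two ways to make that cut. On the loss of a ketene path, C2-C1 breaks and O5-C3 breaks: `N#CC[C@H:2]1[CH2:1][O:5][C:3]1=O>>N#CC[CH:2]=[C:3]=O.[CH2:1]=[O:5]`. In that step C2-C3 rises to a double bond and C1-O5 rises to a double bond, leaving `N#CC[CH:2]=[C:3]=O` and `[CH2:1]=[O:5]`. On the loss of carbon dioxide path, C2-C3 breaks and C1-O5 breaks: `N#CC[C@H:2]1[CH2:1][O:5][C:3]1=O>>N#CC[CH:2]=[CH2:1].O=[C:3]=[O:5]`. In that step C2-C1 rises to a double bond and O5-C3 rises to a double bond, leaving `C=CCC#N` and `O=C=O`.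

The fork comes down to the partners of two atoms. On the ketene path C3 stays bonded to C2 and parts from O5. On the carbon dioxide path C3 stays bonded to O5 and parts from C2. The cyanomethyl group travels with C2 on both paths, and the cyano group itself takes no part in either cut.

The drawing can go no further, and three questions remain open. At each transition state, how stretched are the two breaking bonds, and how far have they come? How high is each barrier, counted from the one shared reactant? And where do the separated products of each path end up? One convention has to be fixed for the second half of the first question: the bond orders are of Wiberg's kind, in the IAO basis, at B3LYP-D3(BJ)/def2-SVP.

Take the ketene path. The calculation finds lengths of 2.18 Å for C2-C1 and 1.91 Å for O5-C3 at the transition state of the loss of a ketene path. A length gives no direct measure of how much of a bond has gone, and the bond orders supply that measure. C2-C1 has covered 62% of the way to its product bond order, and O5-C3 has covered 68% of the way to its product bond order.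

The same questions now go to the other path. The optimised structure shows lengths of 1.84 Å for C2-C3 and 2.07 Å for C1-O5 at the transition state of the loss of carbon dioxide path. How far have these two bonds come? C2-C3 has covered 47% of the way to its product bond order, and C1-O5 has covered 71% of the way to its product bond order.

Geometry carries no energy, and the energy is what the fork turns on. The terms come first: energies are given in electronic energy at ωB97M-V/def2-TZVP//B3LYP-D3(BJ)/def2-SVP in the gas phase, unless something else is named, and a barrier is counted from the reactant at its lowest located minimum. Now the two barriers: going from the loss of carbon dioxide path to the loss of a ketene path raises the barrier in electronic energy above the reactant at its lowest located minimum at ωB97M-V/def2-TZVP//B3LYP-D3(BJ)/def2-SVP in the gas phase by 19.3 kcal/mol, from 44.3 kcal/mol to 63.6 kcal/mol. On that gap, the loss of carbon dioxide path is favoured over the loss of a ketene path, of the paths computed.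

What sets the two transition states apart? One thing to ask is where each stands between reactant and products. The transition state of the loss of carbon dioxide path is central, while the transition state of the loss of a ketene path is late. Within the carbon dioxide path, which of the two breaking bonds has come further? C1-O5 is further along than C2-C3 at the transition state of the loss of carbon dioxide path.

Then the ends of the paths: where do the separated products stand? The reaction energy in electronic energy between the separate, relaxed molecules of the two sides at ωB97M-V/def2-TZVP//B3LYP-D3(BJ)/def2-SVP in the gas phase on the loss of a ketene path, 38.7 kcal/mol, is higher than that on the loss of carbon dioxide path, -11.7 kcal/mol.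

A sceptic has one question left, on the method: what do the barriers look like at the level used for the geometries themselves? The barrier in electronic energy above the reactant at its lowest located minimum at B3LYP-D3(BJ)/def2-SVP in the gas phase on the loss of a ketene path, 59.9 kcal/mol, is higher than that on the loss of carbon dioxide path, 40.3 kcal/mol.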